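`CO[C@@H:4]1[CH:6]=[CH:8][C@@H:2]1c1ccccc1`

The four-membered ring of the reactant carries a methoxy group on C4 and a phenyl group on C2, and these two carbons are joined by the single bond C4-C2. C6-C8 is the double bond of the ring. The reaction as drawn is `CO[C@@H:4]1[CH:6]=[CH:8][C@@H:2]1c1ccccc1>>CO/[CH:4]=[CH:6]/[CH:8]=[CH:2]\c1ccccc1`. As drawn, from left to right, this step is an electrocyclic ring opening of a cyclobutene. C4-C2 breaks, C4-C6 rises to a double bond, C8-C2 rises to a double bond, and C6-C8 drops to a single bond. In the open chain the methoxy group stands trans on its double bond and the phenyl group stands cis on its own.

From the structures one would expect the oxygen lone pairs at C4 to feed the developing system as C4-C2 stretches, and that group should turn outward along the way. The phenyl group on C2 should also weaken the same bond, though its inward turn should give back part of that gain. The forecaster reasoned that the cis placing of the two groups should ease the opening further. These effects together were expected to leave the barrier below that of the bare ring. The forecaster argued that an opening this exothermic should draw the transition state somewhat toward the reactant, and it concluded that the position should still count as central. The forecaster expected a single stage with no intermediate on the way.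

For the energies below, unless the sentence names something else, read every energy as electronic energy at B3LYP-D3(BJ)/def2-SVP in the gas phase and every barrier as measured from the minimum at the reactant end of the path. By bond order is meant the Wiberg bond order in the IAO basis, by charge the IAO charge.

Along the path, the bond to watch is C4-C2. At 4% of the stretch of the path in which the bonds change, the electronic energy at B3LYP-D3(BJ)/def2-SVP in the gas phase is 6.6 kcal/mol above the minimum at the reactant end of the path, with C4-C2 at 1.69 Å (bond order 0.85). Where does the transition state lie? 48% of the stretch of the path in which the bonds change lies before the transition state. For its position in terms of bond change, the blind forecast that the transition state would be central holds: at the transition state the breaking bond stands at 52% of its change in bond order; under 40% counts as early and over 60% as late, so it is central; the per cent of the stretch measures something else, the place on the way. How high is the transition state? The calculation gives a barrier that comes to 25.9 kcal/mol in electronic energy above the minimum at the reactant end of the path at ωB97M-V/def2-TZVP//B3LYP-D3(BJ)/def2-SVP in the gas phase, alongside a barrier that comes to 21.4 kcal/mol in electronic energy above the minimum at the reactant end of the path at B3LYP-D3(BJ)/def2-SVP in the gas phase. The blind forecast of 28.0 kcal/mol for the barrier in electronic energy above the minimum at the reactant end of the path at B3LYP-D3(BJ)/def2-SVP in the gas phase turned out 6.6 kcal/mol too high.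

Beyond the transition state, C4-C2 again is the bond to watch. At 99% of the stretch of the path in which the bonds change, the electronic energy at B3LYP-D3(BJ)/def2-SVP in the gas phase is 7.0 kcal/mol above the minimum at the reactant end of the path, with C4-C2 at 2.57 Å (bond order 0.12). From the point at 99% of that stretch the energy has 23.2 kcal/mol yet to fall to the minimum at the product end of the path. The step comes out with a reaction energy that comes to -16.2 kcal/mol in electronic energy between the minima at the two ends of the path at B3LYP-D3(BJ)/def2-SVP in the gas phase. The blind forecast that the path would run in one stage holds: the path has a single stage.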